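`C[OH:5].[H]/N=[C:1](\C)[CH:7]=C`

Of H5-C7, O5-C1, O5-H5 and C1-C7, which have to be made and which broken in `C[OH:5].[H]/N=[C:1](\C)[CH:7]=C>>[H]/N=[C:1](\C)[O:5]C.C=[CH2:7]`? What changes in this step is this: a carbon-hydrogen bond forms, a carbon-oxygen bond forms, a carbon-carbon bond breaks and a hydrogen-oxygen bond breaks; the class of this step holds steps that start from two molecules, taken from a public data set and computed anew, that share one pattern of such changes with it. Of a structure only the changing bonds, and which of them have an atom in common, decide on membership; 10 non-hydrogen atoms is the largest member's size.

Now take the two molecules in turn. On the left you have methanol, `C[OH:5]`, whose oxygen O5 carries a methyl group and the hydrogen H5. What is its partner? It is the imine `[H]/N=[C:1](\C)[CH:7]=C`: C1 is double-bonded to a nitrogen that carries one hydrogen, and C1 also bears a methyl group and a vinyl group, attached through C7. C7 carries one hydrogen of its own and is double-bonded to a terminal methylene carbon. Where does H5 go? H5-C7 forms, and O5-H5 breaks. And where does O5 go? O5-C1 forms, and C1-C7 breaks. At the saddle point, O5, H5, C7 and C1 form a ring of four atoms. What comes out? You get two molecules: `[H]/N=[C:1](\C)[O:5]C`, in which C1 now bears O5 and its methyl group in place of C7, and ethene, `C=[CH2:7]`, in which C7 now bears the former H5.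

B3LYP-D3(BJ)/def2-SVP, gas phase, for energies, geometries and harmonic frequencies alike; in this class two molecules meet at the saddle point, and both barriers count from the separated molecules. The energy that vibrations keep at absolute zero, the zero-point energy, differs between starting point and saddle point: that difference is added to the electronic barrier. This step's barrier goes from 72.3 kcal/mol in electronic energy to 68.9 kcal/mol with zero-point energy: by -3.4 kcal/mol. 66 steps of the class are counted: their median correction is -3.2 kcal/mol, and four of five run from -4.1 kcal/mol to -1.3 kcal/mol; this step's correction lies inside that range. For a further step of the class: its electronic barrier less 3.2 kcal/mol, margin 1.9 kcal/mol: enough in at least four of five counted steps. Tried on this step: 72.3 kcal/mol with 3.2 kcal/mol taken off comes to 69.1 kcal/mol; the calculation gives 68.9 kcal/mol: 0.2 kcal/mol off, inside the margin. This step's electronic barrier is better taken from ωB97M-V/def2-TZVP, which on the same geometries gives 80.7 kcal/mol.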